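Structures first. I take the ethyl member as my drawing: `C[C:9]([CH:4]=[CH2:2])=[CH2:1].CC/[CH:8]=[N:6]/C>>CC[C@@H:8]1[CH2:1][C:9](C)=[CH:4][CH2:2][N:6]1C`. The diene is `[CH2:2]=[CH:4][C:9](=[CH2:1])C`. Its two end carbons are C1 and C2. C1 is bonded to C9, and C9 carries the methyl group. C2 is bonded to C4, and C4 carries a hydrogen. The partner is `CC/[CH:8]=[N:6]/C`. Its double bond joins C8 and N6. N6 carries a methyl group. C8 carries a hydrogen and the ethyl group.

Now I commit to the bonds. C1-C8 forms. C2-N6 forms. The product `CC[C@@H:8]1[CH2:1][C:9](C)=[CH:4][CH2:2][N:6]1C` is a six-membered ring with N6 in it. C8-N6 drops to a single bond. C1-C9 drops to a single bond. C4-C2 drops to a single bond. C9-C4 gains double-bond character. At the transition state of each member, the reacting atoms form a ring of six atoms.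

The diene stays the same through the series. The group on C8 is what varies, and it sits directly on a reacting atom. The 4-pyridyl member has `C/[N:6]=[CH:8]/c1ccncc1`. Its group is a six-membered ring with one nitrogen, joined to C8 through the ring carbon opposite that nitrogen. The cyclopropyl member has `C/[N:6]=[CH:8]/C1CC1`, with a three-membered carbon ring on C8. The 1,3-dioxolan-2-yl member has `C/[N:6]=[CH:8]/C1OCCO1`. There the carbon joined to C8 carries two oxygens in a five-membered ring. I sort them now. The ethyl and cyclopropyl groups hold carbon and hydrogen alone. The 4-pyridyl and 1,3-dioxolan-2-yl groups hold other atoms as well.

What would one expect from these drawings? The forecaster reasoned that a neutral imine would be a sluggish partner and that the barrier would fall as the imine became electron-poorer. The forecaster expected the 4-pyridyl group to give the lowest barrier because it reasoned that this ring would withdraw electrons and delocalize charge. The forecaster judged that the 1,3-dioxolan-2-yl group would come second through inductive pull alone. It thought that the cyclopropyl group would donate on balance and would still sit a little below a plain alkyl group. The ethyl group should offer nothing electronically and should give the highest barrier.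

Now I want energies. Unless something else is named, barriers are counted from the separated molecules and given in electronic energy, in the gas phase, at ωB97M-V/def2-TZVP//B3LYP-D3(BJ)/def2-SVP. Next, the four climbs. The blind forecast that the barriers would rise in the order the 4-pyridyl member, the 1,3-dioxolan-2-yl member, the cyclopropyl member and the ethyl member does not hold: in rising order of the barrier in electronic energy above the separated molecules at ωB97M-V/def2-TZVP//B3LYP-D3(BJ)/def2-SVP in the gas phase: the 1,3-dioxolan-2-yl member, 22.1 kcal/mol; the 4-pyridyl member, 23.2 kcal/mol; the ethyl member, 25.5 kcal/mol, and the cyclopropyl member, 25.9 kcal/mol, about the same. Across the members I get a range of 3.8 kcal/mol between the lowest and the highest value of the barrier in electronic energy above the separated molecules at ωB97M-V/def2-TZVP//B3LYP-D3(BJ)/def2-SVP in the gas phase in the series.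

What else changes from member to member? I take one quantity at a time, the reaction energy now. In rising order of the reaction energy in electronic energy between the separate, relaxed molecules of the two sides at ωB97M-V/def2-TZVP//B3LYP-D3(BJ)/def2-SVP in the gas phase: the 1,3-dioxolan-2-yl member, -35.6 kcal/mol; the 4-pyridyl member, -33.4 kcal/mol, and the cyclopropyl member, -33.1 kcal/mol, and the ethyl member, -32.4 kcal/mol, about the same.

Next I turn to the bonds. By bond order is meant the Wiberg bond order in the IAO basis, by charge the IAO charge, at B3LYP-D3(BJ)/def2-SVP. Where on the path does the saddle point sit? The transition state is early in all four members. How far have the forming bonds come? On average the two forming bonds stand at 37% of their change in bond order at the transition state of the 1,3-dioxolan-2-yl member, and on average the two forming bonds stand at 37% of their change in bond order at the transition state of the 4-pyridyl member. For the other two, on average the two forming bonds stand at 39% of their change in bond order at the transition state of the cyclopropyl member, and on average the two forming bonds stand at 39% of their change in bond order at the transition state of the ethyl member. How evenly do they come? In rising order of the synchronicity at the transition state: the 4-pyridyl member, 0.53; the cyclopropyl member, 0.59; the ethyl member, 0.82; the 1,3-dioxolan-2-yl member, 0.93. Member by member, at the transition state of the 4-pyridyl member, C1-C8 is less advanced than C2-N6. C2-N6 is further along than C1-C8 at the transition state of the cyclopropyl member. At the transition state of the 1,3-dioxolan-2-yl member, C2-N6 and C1-C8 are about equally far along.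

Now the charges, atom by atom, with the members as the contrast. I begin on the diene. In rising order of the charge on C1 at the transition state: the cyclopropyl member, -0.37 e; the 4-pyridyl member, -0.33 e, and the ethyl member, -0.33 e, and the 1,3-dioxolan-2-yl member, -0.32 e, about the same. At the other end of the diene, the calculation puts -0.18 e on C2 at the transition state of the 1,3-dioxolan-2-yl member and -0.17 e on C2 at the transition state of the ethyl member. The remaining two carry -0.15 e on C2 at the transition state of the cyclopropyl member and -0.16 e on C2 at the transition state of the 4-pyridyl member. On the partner I take the nitrogen. In rising order of the charge on N6 at the transition state: the 1,3-dioxolan-2-yl member, -0.26 e; the ethyl member, -0.23 e; the 4-pyridyl member, -0.18 e, and the cyclopropyl member, -0.18 e, about the same. Then C8, the carbon with the varying group. Here I find -0.03 e on C8 at the transition state of the 1,3-dioxolan-2-yl member and -0.02 e on C8 at the transition state of the 4-pyridyl member. The set closes with 0.00 e on C8 at the transition state of the cyclopropyl member and 0.01 e on C8 at the transition state of the ethyl member. Does the charge on C8 at the transition state go along with the barrier here?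

Among the four members, in every pair that differs in both, the lower barrier in electronic energy above the separated molecules at ωB97M-V/def2-TZVP//B3LYP-D3(BJ)/def2-SVP in the gas phase goes with the more negative charge on C8 at the transition state; in two further pairs the barrier differs though that charge does not.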